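`CCO[C:4](=O)[O:7]/[CH:2]=[CH:1]\[CH:3]=[N:6]\C>>CCO[C:4](=O)[N:6](C)/[CH:3]=[CH:1]\[CH:2]=[O:7]`

`CS[C:4](=O)[O:7]/[CH:2]=[CH:1]\[CH:3]=[N:6]\C>>CS[C:4](=O)[N:6](C)/[CH:3]=[CH:1]\[CH:2]=[O:7]`

The pair shown is made of two reactions of a single class: each time, from left to right as drawn, a 1,5-shift of an acyl group from oxygen to nitrogen.

The ethoxy member and the methylthio member share one framework: the chain O7, C2, C1, C3, N6 links an oxygen at one end to a nitrogen with a methyl group at the other, and the carbonyl carbon C4 keeps its doubly bonded oxygen on both sides of the arrow. The left-hand side of each reaction is an imine at the nitrogen end of the chain, with C4 attached at the oxygen end through O7, on a carbon-carbon double bond. The right-hand side is an aldehyde at the oxygen end of the chain, with C4 attached at the nitrogen end. For both reactions the new bond is N6-C4, and O7-C4 is lost. C3-C1 rises to a double bond, and so does C2-O7; N6-C3 drops to a single bond, and so does C1-C2. The one group changed is the substituent on C4: an ethoxy group, bonded through its oxygen, in the ethoxy member, and a methylthio group, bonded through its sulfur, in the methylthio member. On each side this group is bonded directly to C4, an atom whose bonds change; C4 links it to O7 on the left-hand side and to N6 on the right-hand side.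

The level B3LYP-D3(BJ)/def2-SVP and electronic energy are common to the four reaction energies; a difference of 1.0 kcal/mol or less is too close to call; above that, the lower reaction energy is the more negative or less positive one; right-hand side less left-hand side, taken between the reactant and the product, each at its lowest located minimum: that is either member's reaction energy; in the solvent model no structure is relaxed again: reactants and products stand as optimised in the gas phase.

Taken in the gas phase, the reaction energy is -12.3 kcal/mol in the ethoxy member's case and -12.3 kcal/mol in the methylthio member's: to the tenth the two values agree, too close to call.

In a conductor-like polarizable continuum model of acetonitrile the reaction energy of the ethoxy member is -12.7 kcal/mol and that of the methylthio member -14.1 kcal/mol: the methylthio member is lower in reaction energy by 1.4 kcal/mol.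

The difference, the methylthio member's reaction energy less the ethoxy member's, is what a formal exchange would cost or give: the methylthio member's reaction forwards together with the ethoxy member's backwards.

From the gas phase to the conductor-like model of acetonitrile, -0.4 kcal/mol is the shift of the ethoxy member's reaction energy and -1.8 kcal/mol that of the methylthio member's; the difference was 0.0 kcal/mol and becomes -1.4 kcal/mol: a change of 1.4 kcal/mol.

In this class, where 168 pairs of 147 reactions are counted, signs aside, the median is 2.0 kcal/mol for a reaction energy's shift and 1.1 kcal/mol for a difference's change, and 2.2 kcal/mol bounds the change in eight pairs out of ten; a lower member can be named in the gas phase in 107 pairs: in the conductor-like model of acetonitrile the same member is lower in 82, the other in 2, and the call is too close in 23; this pair is one of the pairs counted for the class.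

Looking ahead to the next pair of this class, carry the difference in the gas phase over unchanged; eight times out of ten the difference in the conductor-like model of acetonitrile lies within 2.2 kcal/mol of that; the lower member stays the lower in 82 of 107 pairs that can be ranked; one reaction energy alone shifts by 2.0 kcal/mol in the median, more than the 1.1 kcal/mol of a difference but short of double; the counts compare one setting with the other and give no verdict on the continuum model.

Held against that rule, this pair's difference changes by 1.4 kcal/mol, within the rule's 2.2 kcal/mol; no ranking can be given in the gas phase; in the conductor-like model of acetonitrile the methylthio member is the lower.

How often such an estimate holds was counted on some computed cases of the class; for further cases it may hold less often.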